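Let's begin with what the forecaster could see: the structures, the bonds that change, the level, the medium and the question asked. What could it not see? Any number from the calculation. Here is the reaction as drawn: `Br[c:4]1o[cH:9][cH:7][cH:6]1.COC(=O)OC[CH:3]=[O:2]>>COC(=O)OC[C@@H:3]1[C@:4]2(Br)O[C@@H:9]([CH:7]=[CH:6]2)[O:2]1`. As drawn, from left to right, this step is a hetero-Diels-Alder reaction of a diene with a heterodienophile. Partner A is `Br[c:4]1[cH:6][cH:7][cH:9]o1`, which bears C4, C6, C7 and C9, and partner B is `COC(=O)OC[CH:3]=[O:2]`, which bears O2 and C3.

Read the drawing with me. C4 carries the bromine, C9 is the other ring carbon joined to the furan oxygen, C3 is the aldehyde carbon and O2 is its oxygen. Two bonds form, C4-C3 and C9-O2. C6-C7 rises to a double bond, while C4-C6, C7-C9 and C3-O2 each drop to a single bond.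

What would you reason from this? The forecaster reasoned that the furan ring would have to give up its own stabilization. It argued that the aldehyde would be a weak partner for the ring, since its carbonyl pi bond should be strong. The forecaster thought the bromine would make C4 a little less nucleophilic, and that the carbonate oxygen would make the aldehyde somewhat more electrophilic; it judged that these effects would roughly offset. The forecaster concluded that the step would be demanding.

And the transition state? The forecaster expected the carbon-carbon bond to be the shorter of the two there, with the carbonyl carbon as the electrophilic site. It reasoned that the carbon-oxygen bond would stay longer, since the oxygen is harder and its overlap should be less favorable. The forecaster judged that both bonds would be substantially but incompletely formed, and that the transition state would stand at a central position.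

Now to the calculation. The optimised saddle point has a single imaginary frequency of 554i cm-1, and the path runs in one stage. The reacting atoms form a ring of six atoms in this exo transition state.

Take C4-C3: the path ends with a C4-C3 distance of 1.57 Å at the product end of the path, and the saddle point has a C4-C3 distance of 1.95 Å at the transition state. The forecast of 2.05 Å for C4-C3 is 0.10 Å longer than the calculated value and counts as a hit.

Now C9-O2: the path ends with a C9-O2 distance of 1.44 Å at the product end of the path, and the saddle point has a C9-O2 distance of 1.97 Å at the transition state. The forecast of 2.35 Å for C9-O2 is 0.38 Å longer than the calculated value.

Lengths give one view, and bond orders give another. Bond orders are Wiberg bond orders in the IAO basis and charges are IAO charges, at B3LYP-D3(BJ)/def2-SVP. At the saddle point you find a C4-C3 bond order of 0.54 at the transition state and a C9-O2 bond order of 0.38. Around the furan ring the calculation shows a C6-C7 bond order of 1.62, a C4-C6 bond order of 1.19 and a C7-C9 bond order of 1.23. The carbonyl has a C3-O2 bond order of 1.36. How far have the forming bonds come? C4-C3 has covered 58% of the way to its product bond order, and C9-O2 has covered 42% of the way to its product bond order. On average the two forming bonds stand at 50% of their change in bond order. The blind forecast that the transition state would be central holds: this is a central transition state.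

Which way does charge travel? Partner A has given up 0.26 e of charge at the transition state, and partner B has taken up 0.26 e of charge at the transition state.

Now the energies. Unless something else is named, an energy here is an electronic energy at ωB97X-D/def2-TZVP on geometries from B3LYP-D3(BJ)/def2-SVP in the gas phase and a barrier is counted from the separated molecules. Which orbital pair lies closer? The gap from the HOMO of partner A to the LUMO of partner B at B3LYP-D3(BJ)/def2-SVP, 5.3 eV, is smaller than the gap from the HOMO of partner B to the LUMO of partner A at B3LYP-D3(BJ)/def2-SVP, 7.2 eV. Where do the two sides of the reaction lie? The calculation gives a reaction energy of 3.1 kcal/mol between the separate, relaxed molecules of the two sides, in electronic energy at ωB97X-D/def2-TZVP//B3LYP-D3(BJ)/def2-SVP in the gas phase. What does the climb cost, piece by piece? The 28.8 kcal/mol of electronic energy to distort partner A, the 19.6 kcal/mol of electronic energy to distort partner B and the electronic interaction energy of -25.7 kcal/mol between them add up to the barrier of 22.7 kcal/mol in electronic energy above the separated molecules at B3LYP-D3(BJ)/def2-SVP in the gas phase. And the barrier itself? The computed height is a 28.0 kcal/mol barrier above the separated molecules, in electronic energy at ωB97X-D/def2-TZVP//B3LYP-D3(BJ)/def2-SVP in the gas phase. The blind forecast of 27.0 kcal/mol for the barrier in electronic energy above the separated molecules at ωB97X-D/def2-TZVP//B3LYP-D3(BJ)/def2-SVP in the gas phase lies 1.0 kcal/mol under the calculated value and counts as a hit.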